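What does one see first in `[H]/N=[C:5](\[N:9]=[N:6]\N)[C:2](C)(N)[CH3:8]`? The forecaster pictured a hydrogen handed round a ring of six atoms. It reasoned that H8 would travel from the methyl carbon C8 to the nitrogen N6. The drawn structures give the bookkeeping: C8-H8 breaks, N6-H8 forms, C2-C5 breaks, and the molecule parts into `C[C:2](N)=[CH2:8]` and `N=[C:5]=[N:9][NH:6]N`.

How costly should that be? The forecaster reasoned that the amino group on C2 would steady the alkene fragment, and it thought that N6 should take up a hydrogen readily. Against this, the forecaster argued that the methyl hydrogen would have no particular weakness. It thought that a whole carbon-carbon bond would have to be cut unaided. The forecaster concluded that the step should be demanding, and that the helping groups would ease the cost only in part.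

What would the saddle point look like? The forecaster pictured all changes proceeding evenly. It expected the carbon-carbon bond to be stretched but still holding. It expected the hydrogen to lie about midway between its two partners. The forecaster inferred that the transition state should sit in the middle of the path.

What has to be known to test this? The geometry comes before anything else. At the start the calculation gives C2-C5 measuring 1.55 Å at the reactant end of the path and C8-H8 measuring 1.10 Å. At the saddle point it gives N6-H8 at 1.44 Å and C8-H8 at 1.25 Å and C2-C5 at 2.48 Å at the transition state, with a single imaginary frequency of 691i cm-1.

Distances alone do not tell how much bonding remains. A convention is needed: by bond order is meant the Wiberg bond order in the IAO basis, by charge the IAO charge, at B3LYP-D3(BJ)/def2-SVP. By the calculation, C2-C5 has covered 83% of the way to its product bond order at the transition state. For the hydrogen's old bond, C8-H8 has covered 41% of the way to its product bond order, and for its new one, N6-H8 has covered 39% of the way to its product bond order. Set side by side, the bond order of C8-H8 at the transition state, 0.58, is larger than that of C2-C5, 0.16. The changes are thus less even than the forecaster pictured, with C2-C5 in the lead. Does the same sequence hold along the whole path? By the calculation, along the path C2-C5 changes before C8-H8, and along the path N6-H8 lags behind C2-C5. Is there a resting point in between? By the calculation, the path runs in one stage. As an overall measure, the calculation gives a synchronicity of 0.74 at the transition state, and the three forming and breaking bonds have made 54% of their change in bond order on average at the transition state.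

Which atoms move in the imaginary mode? By the calculation, of the stretching of the three forming and breaking bonds in the imaginary mode, N6-H8 makes up 58%. For the carbon-carbon bond, of the stretching of the three forming and breaking bonds in the imaginary mode, C2-C5 makes up 5%.

Does charge build up as the fragments part? At N6 the calculation gives N6 with a charge of -0.01 e at the reactant end of the path and then N6 with a charge of -0.17 e at the transition state.

Now the energy, and a convention again: energies are given in electronic energy at ωB97M-V/def2-TZVP//B3LYP-D3(BJ)/def2-SVP in the gas phase, unless something else is named, and a barrier is counted from the minimum at the reactant end of the path. How high is the climb, and how does it depend on the method? By the calculation, the same saddle point gives a barrier in electronic energy above the minimum at the reactant end of the path in the gas phase of 53.0 kcal/mol at B3LYP-D3(BJ)/def2-SVP, 61.2 kcal/mol at M06-2X/def2-TZVP and 64.2 kcal/mol at ωB97M-V/def2-TZVP. What lies at the other end? The calculation gives a reaction energy of 30.4 kcal/mol in electronic energy between the minima at the two ends of the path at ωB97M-V/def2-TZVP//B3LYP-D3(BJ)/def2-SVP in the gas phase.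

The items can then be taken one at a time. On the position of the saddle point: the blind forecast that the transition state would be central holds: the transition state is central. On the hydrogen's old bond: the blind forecast of 1.38 Å for C8-H8 at the transition state came out 0.13 Å too long, which counts as a hit. On the carbon-carbon bond: the forecast of 2.12 Å for C2-C5 came out 0.36 Å too short. On the barrier: the blind forecast of 44.0 kcal/mol for the barrier in electronic energy above the minimum at the reactant end of the path at ωB97M-V/def2-TZVP//B3LYP-D3(BJ)/def2-SVP in the gas phase came out 20.2 kcal/mol too low.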